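Start with what the drawing tells you, and look at the groups around the reacting atoms: `CC[C:1](=[O:7])/[CH:3]=[C:6](/C)[O:2][C:5](=O)N(C)C>>CC/[C:1]([O:7][C:5](=O)N(C)C)=[CH:3]/[C:6](C)=[O:2]`. On the left, C1 carries an ethyl group and is doubly bonded to O7. C3 carries one hydrogen and links C1 to C6. C6 carries a methyl group, is doubly bonded to C3 and is singly bonded to O2. O2 in turn is bonded to C5, a carbonyl carbon that also carries a dimethylamino group.

The step drawn here, read from left to right, is a 1,5-shift of an acyl group between the two oxygens of an enol ester of a 1,3-dicarbonyl compound.

Now read the two sides against each other. You have a chain running from O7 through C1, C3 and C6 to O2. On the left, C5 is attached at the O2 end of that chain. On the right, C5 is attached at the O7 end. The ethyl group on C1 and the methyl group on C6 make the two ends of the chain different, so the two sides are different compounds.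

Which bonds change as drawn? O7-C5 forms and O2-C5 breaks. C1-C3 rises to a double bond, and C6-O2 rises to a double bond. O7-C1 drops to a single bond, and C3-C6 drops to a single bond. Notice that each side has one carbon-oxygen double bond and one carbon-carbon double bond in the chain, and that only their places differ. C5 keeps its own carbonyl oxygen and its dimethylamino group on both sides.

You need two conventions for what comes next. Unless something else is named, an energy here is an electronic energy at B3LYP-D3(BJ)/def2-SVP in the gas phase, and a barrier is counted from the minimum at the reactant end of the path. The bond orders are of Wiberg's kind, in the IAO basis.

Now walk along the path, with your eye on C5 and its two oxygens, O2 and O7. Where do they stand at the start of the stretch? At 2% of the stretch of the path in which the bonds change the electronic energy at B3LYP-D3(BJ)/def2-SVP in the gas phase is 6.7 kcal/mol above the minimum at the reactant end of the path, with O7-C5 at 2.25 Å (bond order 0.07), O2-C5 at 1.43 Å (0.86).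

Where does the transition state lie? The transition state lies at 52% of the stretch of the path in which the bonds change, and judged by how far the bond changes have come, the transition state is central. The path runs in one stage.

How high is it? The calculation finds a barrier in electronic energy above the minimum at the reactant end of the path at B3LYP-D3(BJ)/def2-SVP in the gas phase that comes to 21.2 kcal/mol. Beside it stands a barrier in electronic energy above the minimum at the reactant end of the path at ωB97M-V/def2-TZVP//B3LYP-D3(BJ)/def2-SVP in the gas phase that comes to 23.0 kcal/mol.

And where do O7 and O2 stand towards the close of the stretch? At 96% of the stretch of the path in which the bonds change the electronic energy at B3LYP-D3(BJ)/def2-SVP in the gas phase is 9.8 kcal/mol above the minimum at the reactant end of the path, with O7-C5 at 1.43 Å (bond order 0.86), O2-C5 at 2.25 Å (0.07). At 96% of that stretch the path is not yet at its end: the energy there lies 9.4 kcal/mol above the minimum at the product end of the path. The step has a 0.4 kcal/mol reaction energy in electronic energy between the minima at the two ends of the path at B3LYP-D3(BJ)/def2-SVP in the gas phase.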